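`N#C[c:2]1[cH:3][o:8][cH:5][cH:6]1`

At the saddle point the reacting atoms form a ring of six atoms: H6, C2, C3, O8, C5 and C6. The starting material `N#C[c:2]1[cH:3][o:8][cH:5][cH:6]1` is a furan with a cyano group on C2; its ring as drawn runs C2, C3, O8, C5, C6, and C6 carries H6. The product `N#C[C@H:2]([CH:3]=[O:8])[C:6]#[CH:5]` is an open chain. C2 now holds four different partners: the former H6, the cyano group, the aldehyde carbon C3 and the alkyne carbon C6.

Reading the two structures side by side gives the list of changes. C6-H6 breaks and C2-H6 forms, so the hydrogen passes from one ring carbon to its neighbour. O8-C5 breaks, which opens the furan. C3-O8 rises to a double bond and becomes the aldehyde carbonyl. C2-C3 drops to a single bond. C5-C6 gains multiple-bond character and ends as the terminal alkyne. All of this is drawn as one step through one saddle point.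

The saddle point and the minima on both sides of it were optimised at B3LYP-D3(BJ)/def2-SVP in the gas phase; every other level enters as a single point on those structures. Two questions are open. How high is the barrier of a step that opens the ring and shifts a hydrogen in the same step? And how far does that number differ when the level is exchanged?

A convention comes before the energies: unless something else is named, an energy here is an electronic energy at B3LYP-D3(BJ)/def2-SVP in the gas phase, and a barrier is counted from the minimum at the reactant end of the path. For the step at the geometry's own level the calculation finds a barrier of 98.4 kcal/mol in electronic energy above the minimum at the reactant end of the path at B3LYP-D3(BJ)/def2-SVP in the gas phase. The product side of the path shows a reaction energy in electronic energy between the minima at the two ends of the path at B3LYP-D3(BJ)/def2-SVP in the gas phase that comes to 48.4 kcal/mol.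

The next level by name is the one that leaves out the dispersion term. Here the single points yield a barrier of 98.5 kcal/mol in electronic energy above the minimum at the reactant end of the path at B3LYP/def2-SVP//B3LYP-D3(BJ)/def2-SVP in the gas phase. Beside it stands a reaction energy in electronic energy between the minima at the two ends of the path at B3LYP/def2-SVP//B3LYP-D3(BJ)/def2-SVP in the gas phase that comes to 48.2 kcal/mol. As for the shift, in electronic energy in the gas phase, the change from B3LYP-D3(BJ)/def2-SVP to B3LYP/def2-SVP//B3LYP-D3(BJ)/def2-SVP moves the barrier, counted from the minimum at the reactant end of the path, by 0.0 kcal/mol, which counts as about the same.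

The remaining level differs in both functional and basis set. It returns a barrier of 97.2 kcal/mol in electronic energy above the minimum at the reactant end of the path at M06-2X/def2-TZVP//B3LYP-D3(BJ)/def2-SVP in the gas phase, and with it comes a reaction energy in electronic energy between the minima at the two ends of the path at M06-2X/def2-TZVP//B3LYP-D3(BJ)/def2-SVP in the gas phase that comes to 45.3 kcal/mol. Against the geometry's own level, in electronic energy in the gas phase, the change from B3LYP-D3(BJ)/def2-SVP to M06-2X/def2-TZVP//B3LYP-D3(BJ)/def2-SVP lowers the barrier, counted from the minimum at the reactant end of the path, by 1.2 kcal/mol.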